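Which bonds have to be made and broken in `[H]/N=[C:1](/N)[C:2](=O)/[C:3](N)=[N:6]/C>>[H]/N=[C:1](/N)[N:6](C)[C:3](N)=[C:2]=O`? C1-N6 is the new bond, and C2-C1 breaks. Its class: steps of two public data sets, computed anew, in which bonds between the same elements form, break and change their order in the same pattern.

What is the reactant? It is an open-chain ketone. C2 is the carbonyl carbon: it holds a double bond to oxygen and single bonds to C1 and C3. C1 carries an amino group and a doubly bonded imine nitrogen that bears one hydrogen. C3 carries a second amino group and a double bond to N6, and N6 bears a methyl group. The labelled atoms run as a chain, C1, C2, C3, N6, with C1 and N6 at its two ends and no bond between those ends in the reactant.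

What happens inside the chain? C3-N6 drops to a single bond. C2-C3 rises to a double bond. Both changes belong to the same step as the new bond and the broken one.

What travels? The carbon C1, with its amino group and its imine nitrogen, passes from C2 to N6 as one unit, and nothing on that unit changes. No hydrogen shifts. The methyl group remains on N6, the amino group on C3 and the oxygen on C2.

What shape do the reacting atoms take on the way? At the saddle point C1, C2, C3 and N6 form a ring of four atoms.

What is new in the product? It is a ketene, `[H]/N=[C:1](/N)[N:6](C)[C:3](N)=[C:2]=O`: C2 has double bonds to C3 and to oxygen and no other neighbour, and N6 has three single bonds, to its methyl group, to C3 and to C1.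

Electronic energies in the gas phase, barriers from the minimum at the reactant end of the path; both levels on geometries from B3LYP-D3(BJ)/def2-SVP. Between B3LYP/def2-SVP and B3LYP-D3(BJ)/def2-SVP this step's barrier moves by -0.6 kcal/mol: from 63.5 kcal/mol to 62.9 kcal/mol. The 282 steps of its class computed alike show -0.1 kcal/mol in the median for that change, eight of ten between -0.8 kcal/mol and +0.5 kcal/mol: this step lies inside that span. The class's median move, -0.1 kcal/mol, is small: what counts on a next step of this class computed alike is the allowance: the barrier at B3LYP/def2-SVP with the median added came within 0.7 kcal/mol of the barrier at B3LYP-D3(BJ)/def2-SVP in eight of ten or more of these steps. This step's own sum, 63.4 kcal/mol, misses its barrier at B3LYP-D3(BJ)/def2-SVP by 0.5 kcal/mol: within the allowance; without the median added the miss is 0.6 kcal/mol; this step is one of the 282 steps counted.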